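Which bonds have to be made and broken between the named atoms of `C[CH2:3]C.C[CH:4](CO)[CH:7]=O>>C[CH2:4]CO.C[CH:3](C)[CH:7]=O`? The bonds that change in this step: a carbon-carbon bond forms, a carbon-hydrogen bond forms, a carbon-carbon bond breaks and a carbon-hydrogen bond breaks; the members of its class, steps that start from two molecules, drawn from a public data set and recomputed here, share this pattern. The class takes in which changing bonds share an atom and leaves out all else in a structure; in size the members go up to 10 non-hydrogen atoms.

Which bonds are these, by label? C3-H3 breaks and C7-C4 breaks, while C4-H3 forms and C3-C7 forms, all in the same step.

What do these atoms carry at the start? The first molecule is propane. Its central carbon C3 is bonded to two methyl groups and two hydrogens, and H3 is one of those hydrogens. The second molecule is an aldehyde. Its C4 carries a methyl group, a hydroxymethyl group, one hydrogen and the aldehyde carbon C7, and C7 bears the carbonyl oxygen and a hydrogen of its own.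

What do the reacting atoms make at the saddle point? There C3, H3, C4 and C7 form a ring of four atoms.

What is new in the products? C4 now bears the former H3 in the place of C7, and this makes the first product an unbranched alcohol of three carbons. C3 now bears C7 in the place of H3, and this makes the second product a branched aldehyde, with two methyl groups, one hydrogen and the aldehyde carbon on C3.

Electronic energies in the gas phase, barriers from the separated molecules; both levels on geometries from B3LYP-D3(BJ)/def2-SVP. 78.7 kcal/mol at M06-2X/def2-TZVP, 80.3 kcal/mol at ωB97M-V/def2-TZVP: this step's barrier moves by +1.6 kcal/mol between the two. Its class, 86 steps computed alike, has a median of +1.5 kcal/mol for that change, with eight of ten from +0.8 kcal/mol to +1.9 kcal/mol: this step lies inside that span. For a next step of this class computed alike, add the class's median to its barrier at M06-2X/def2-TZVP and allow 0.7 kcal/mol either way for the barrier at ωB97M-V/def2-TZVP: eight of ten or more of the counted steps lay inside. With nothing added this step's barriers at M06-2X/def2-TZVP and at ωB97M-V/def2-TZVP lie 1.6 kcal/mol apart; the sum with the median, 80.2 kcal/mol, is 0.1 kcal/mol off, within the allowance. This step belongs to the 86 steps counted.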